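Which bonds have to be made and which broken in `CC(C)C/[CH:7]=[CH:6]/[C:2](C)=[N+:9]=[N-:1]>>CC(C)C[C@H:7]1[CH:6]=[C:2](C)[N:9]=[N:1]1`? As drawn, from left to right, this step is a 1,5-electrocyclisation of a vinyldiazo compound to a 3H-pyrazole. C7-N1 forms and no bond breaks outright; the other changes are changes of bond order. What does the reactant look like? It is an open chain. C2 carries a methyl group and the diazo unit, with N9 bound to C2 and N1 as the terminal nitrogen; the formal charges are plus on N9 and minus on N1. C2 is also bound to C6, and C6 and C7 share a trans double bond, with C7 bearing a hydrogen and the isobutyl group. Which bond orders change? C7-C6 drops to a single bond, C6-C2 rises to a double bond and C2-N9 drops to a single bond. What is new in the product? A five-membered ring of C7, C6, C2, N9 and N1, carrying no formal charges. C7 is now a stereocentre, bound to N1. Geometries from B3LYP-D3(BJ)/def2-SVP; on them electronic energies in the gas phase, barriers from the reactant at its lowest located minimum. The barrier of this step: 25.1 kcal/mol at B3LYP-D3(BJ)/def2-SVP; 24.9 kcal/mol at ωB97M-V/def2-TZVP; the move, -0.2 kcal/mol. In its class 99 steps are computed alike, median move +0.7 kcal/mol; eight of ten of those steps lie between -0.3 kcal/mol and +1.2 kcal/mol: this step lies inside that span. The class moves by +0.7 kcal/mol in the median, by less than its allowance; on a single step the median may help or not; the class's median added to the barrier at B3LYP-D3(BJ)/def2-SVP estimates the barrier at ωB97M-V/def2-TZVP for a next step computed alike, 1.0 kcal/mol being the allowance: eight of ten or more of the counted steps lay inside. Left as it stands, this step's 25.1 kcal/mol at B3LYP-D3(BJ)/def2-SVP lies 0.2 kcal/mol from its barrier at ωB97M-V/def2-TZVP; counting the median in, the sum is 25.8 kcal/mol, the distance 0.9 kcal/mol: within the allowance; here the barrier at B3LYP-D3(BJ)/def2-SVP taken as it is lies nearer than the sum. The 99 steps counted include this step.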